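`C[CH:3]=[N+:1]=[N-:9].C[C:7](C)=[CH:4]C=O`

Five atoms carry all the change here: C3, N1 and N9 of the diazo compound `C[CH:3]=[N+:1]=[N-:9]`, and C7 and C4 of the unsaturated aldehyde `C[C:7](C)=[CH:4]C=O`. At the saddle point these reacting atoms form a ring of five, with the aldehyde's carbonyl group s-cis to the C7-C4 double bond. C3 bears a methyl group and a hydrogen, and N9 is the end nitrogen with the formal negative charge. C7 bears two methyl groups, and C4 is the carbon next to the aldehyde group. Two bonds form: C3-C7 is a new bond between carbons, and N9-C4 is a new bond from nitrogen to carbon. C3-N1 drops to a single bond, and C7-C4 drops to a single bond. What comes out is the cyclic azo compound `C[C@H:3]1[N:1]=[N:9][C@@H:4](C=O)[C:7]1(C)C`.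

The saddle point and the minima on both sides were optimised at B3LYP-D3(BJ)/def2-SVP in the gas phase; each of the other levels is a single point on those structures. A chemist who reads a barrier in a paper reads it at some level. How much does the number for this step depend on which level that is? And what happens to the reaction energy?

As a convention, what follows is electronic energy at B3LYP-D3(BJ)/def2-SVP in the gas phase wherever nothing else is named, with each barrier counted from the separated molecules.

The shifts come before the barriers. As computed, in electronic energy in the gas phase, the change from B3LYP-D3(BJ)/def2-SVP to PBE0-D3(BJ)/def2-TZVP//B3LYP-D3(BJ)/def2-SVP raises the barrier, counted from the separated molecules, by 1.3 kcal/mol. With the next level in place, in electronic energy in the gas phase, the change from B3LYP-D3(BJ)/def2-SVP to ωB97M-V/def2-TZVP//B3LYP-D3(BJ)/def2-SVP raises the barrier, counted from the separated molecules, by 3.3 kcal/mol. For the remaining level, in electronic energy in the gas phase, the change from B3LYP-D3(BJ)/def2-SVP to ωB97X-D/def2-TZVP//B3LYP-D3(BJ)/def2-SVP raises the barrier, counted from the separated molecules, by 5.2 kcal/mol.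

Now the heights themselves, in the same order of levels: keeping the structures of the saddle point and of the minima on both sides as B3LYP-D3(BJ)/def2-SVP gave them, the barrier in electronic energy above the separated molecules in the gas phase is 7.7 kcal/mol at B3LYP-D3(BJ)/def2-SVP, 9.0 kcal/mol at PBE0-D3(BJ)/def2-TZVP, 11.0 kcal/mol at ωB97M-V/def2-TZVP and 12.9 kcal/mol at ωB97X-D/def2-TZVP.

The energy of ring closure is the other open question. The geometry's own level yields a reaction energy of -26.9 kcal/mol in electronic energy between the separate, relaxed molecules of the two sides at B3LYP-D3(BJ)/def2-SVP in the gas phase. The single points come next, beginning with a reaction energy of -33.0 kcal/mol in electronic energy between the separate, relaxed molecules of the two sides at PBE0-D3(BJ)/def2-TZVP//B3LYP-D3(BJ)/def2-SVP in the gas phase. Then there is a reaction energy of -35.8 kcal/mol in electronic energy between the separate, relaxed molecules of the two sides at ωB97M-V/def2-TZVP//B3LYP-D3(BJ)/def2-SVP in the gas phase. The list closes with a reaction energy of -32.1 kcal/mol in electronic energy between the separate, relaxed molecules of the two sides at ωB97X-D/def2-TZVP//B3LYP-D3(BJ)/def2-SVP in the gas phase.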